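The drawn reaction is `O=C([C@@H](C)CCC[C@]1([C@@H:5]2O[C@](CO)(CO1)CC2)C)CC=C(C)C.O=C1[N:6](C(=O)c2ccccc21)[O:9]>>C(=O)([C@H](CCC[C@]1([C:5]2O[C@@](CO)(CC2)CO1)C)C)CC=C(C)C.c1ccc2c(C(=O)[N:6](C2=O)[OH:9])c1`. On the left stand the substrate, with H5 bonded to C5, and the phthalimide oxyl, with O9 bonded to the imide nitrogen N6. On the right the former H5 is bonded to O9. The C5-H5 bond breaks and the H5-O9 bond forms. In kind, the step is a hydrogen atom transfer to the phthalimide N-oxyl radical.

What would somebody make of these structures with no calculation at hand? The forecaster saw the drawings, the changing bonds, the method and what was asked, and no number. The forecaster reasoned that the bridging ether oxygen next to C5 would weaken the carbon-hydrogen bond. It reasoned that a polar transition state would help too. The electrophilic oxyl radical was thought to pull electron density from the oxygen-substituted carbon.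

Against this, the forecaster thought that the bridgehead radical at C5 could not planarize freely. It expected imperfect alignment of the oxygen lone pair with the singly occupied orbital. The forecaster judged that inductive withdrawal by the oxygen on the neighbouring quaternary carbon would slightly disfavour the abstraction. It concluded that the bond being broken should be clearly stronger than the oxygen-hydrogen bond being formed. The forecaster weighed these points and settled on one figure for the barrier.

The step should then be uphill, and an uphill step should have a late transition state. The forecaster pictured H5 slightly nearer to O9 than to C5, and it guessed a length for each of the two bonds.

How high does the barrier lie? In what comes next, counting starts at the complex of both partners, in gas-phase electronic energy. The origin of both geometries and energies is OrbMol v2, which is a neural network potential. The potential mimics ωB97M-V with def2-TZVPD. Every electronic energy carries a correction from a small network taught on similar steps at the potential's target DFT level. This step has a barrier that comes to 27.0 kcal/mol. The blind forecast of 17.0 kcal/mol for the barrier ended up 10.0 kcal/mol too low. The energy of the whole step appears as a 20.9 kcal/mol reaction energy between the two end minima, where the products remain together as one complex. A single conformer and arrangement of the partners was followed, and a lower one may exist.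

What happens to the bond between the imide nitrogen and its oxygen? Across the three structures the calculation finds N6-O9 measuring 1.25 Å at the reactant end, N6-O9 at 1.33 Å at the transition state and N6-O9 at 1.36 Å in the path's last minimum.

Where does H5 stand at the saddle point? On the carbon side, the reactant has C5-H5 at 1.09 Å at the start of the path, and the saddle point shows C5-H5 at 1.37 Å at the saddle. The forecast of 1.32 Å for C5-H5 proved 0.05 Å too short.

On the oxygen side, the product carries H5-O9 at 0.98 Å at the product end of the path, and the saddle point shows H5-O9 measuring 1.17 Å at the saddle. The forecast of 1.20 Å for H5-O9 proved 0.03 Å too long. Zero-point energy is missing from the electronic energies, and a hydrogen moves in this step. Not drawn is a hydrogen bond at all three points, from a hydroxyl hydrogen that stays on its atom to a carbonyl oxygen (two bonds from N6).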